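Start with what sits on the reacting atoms in `CN=[C:5]=[N:3]C1CCC1.C[C:4](=[O:2])[OH:9]>>C/N=[C:5](/[NH:3]C1CCC1)[O:2][C:4](C)=[O:9]`. On the left stand two molecules. The carbodiimide `CN=[C:5]=[N:3]C1CCC1` has C5 as its central carbon, drawn with a double bond to each of two nitrogens, and C5 carries nothing else: no hydrogen and no carbon group. One of those nitrogens, N3, bears a cyclobutyl group. The other nitrogen bears a methyl group; it has no label, and none of the bonds drawn as forming or breaking touches it. The cyclobutyl group is a ring of four carbons with no further substituent. The partner is acetic acid, `C[C:4](=[O:2])[OH:9]`. Its carboxyl carbon, C4, bears a methyl group, a double bond to O2 and a single bond to O9, and O9 carries the acidic hydrogen, H9.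

The step drawn here, read from left to right, is an addition of a carboxylic acid to a carbodiimide over a ring of six, giving the O-acylisourea.

Now the account of the bonds, read from the drawing. Two bonds form and one breaks. The doubly bonded oxygen of the acid, O2, ends up on the central carbon of the carbodiimide: C5-O2 forms. The hydrogen leaves the other oxygen: O9-H9 breaks. It ends up on the cyclobutyl-bearing nitrogen: N3-H9 forms. Three more bonds change their drawn character in the same step. N3-C5 drops to a single bond. O2-C4 drops to a single bond as well. C4-O9 rises to a double bond, so the two oxygens of the acid trade roles.

The product is `C/N=[C:5](/[NH:3]C1CCC1)[O:2][C:4](C)=[O:9]`. In it, C5 bears O2, N3 and the methyl-bearing nitrogen, and the double bond to that nitrogen stays as it was drawn on the left. N3 now carries the former H9, the cyclobutyl group and C5. C4 keeps its methyl group and forms an acetyl group on O2, with O9 as its carbonyl oxygen.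

At B3LYP-D3(BJ)/def2-SVP in the gas phase: electronic energies, counted from the complex of the two partners; a bond's progress is the share made of its change in Wiberg bond order between the path's two ends. The barrier comes to 15.5 kcal/mol, the reaction energy to -5.5 kcal/mol. The saddle point has N3-H9 at 1.15 Å (bond order 0.57), C5-O2 at 2.09 Å (bond order 0.23) and O9-H9 at 1.36 Å (bond order 0.30). There the three forming and breaking bonds have come 50% of their way on the mean; in its class, 47 steps computed alike, the median is 48% and eight of ten lie between 43% and 51%: this step lies at the upper edge of that span, within a point of its end. Up to a reaction energy of -5.9 kcal/mol, their median, these steps make up the more downhill half, with saddle points at a median of 47%; the other half at 50%: in this class the bonds have come less far at the saddle points of the more downhill steps; this step is of the less downhill half. Three classes computed alike, in the order of their median reaction energies, each with that median and with the median of how far the bonds have come at its saddle points: an epoxidation of an alkene by a peracid (the Prilezhaev reaction), 179 steps: -53.6 kcal/mol, 27%; a [4+2] cycloaddition of an alpha-oxoketene with a carbonyl compound to a 1,3-dioxin-4-one, 179 steps: -23.6 kcal/mol, 23%; this step's class, 47 steps: -5.9 kcal/mol, 48%. A next step of this step's class has 5 points to allow for around the class's median: eight of ten or more of its steps keep within that; less far the more downhill that next step is.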